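The question is which bonds change between the labelled atoms of this step, what barrier it carries, and what margin to keep for a further reaction of its class.

In `C[SiH:6](C)[O:2]/[CH:5]=[CH:9]\[CH:3]=[N:4]\C(F)F>>C[SiH:6](C)[N:4](C(F)F)/[CH:3]=[CH:9]\[CH:5]=[O:2]`, a dimethylsilyl group sits on O2 and a difluoromethyl group sits on N4. The step drawn here, read from left to right, is a 1,5-shift of a silyl group from oxygen to nitrogen.

The reactant is an open chain, and so is the product; neither structure holds a ring. In the reactant, O2 bears Si6 and is joined by a single bond to C5. C5 carries a hydrogen and a double bond to C9. C9 carries a hydrogen and a single bond to C3. C3 carries a hydrogen and a double bond to N4, and N4 carries the difluoromethyl carbon by a single bond. The oxygen end of the chain is a silyl enol ether and the nitrogen end is an imine. Across the double bond between C5 and C9, O2 and C3 are drawn on the same side. The chain O2, C5, C9, C3, N4 counts five atoms, and the silicon stands on one end of it.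

Two bonds at silicon change: N4-Si6 forms and O2-Si6 breaks. Si6 keeps its hydrogen and its two methyl groups. Along the chain, C5-O2 rises to a double bond, C9-C5 drops to a single bond, C3-C9 rises to a double bond, and N4-C3 drops to a single bond. New in the product are an aldehyde group at C5 and a nitrogen, N4, that bears Si6, C3 and the difluoromethyl carbon by three single bonds.

Counted from the reactant at its lowest located minimum; in this class one molecule passes through the saddle point; all at B3LYP-D3(BJ)/def2-SVP, geometries and harmonic frequencies too, as an ideal gas at 298.15 K and 1 atm. A Gibbs free energy of activation adds to the electronic barrier the changes in zero-point energy, thermal enthalpy and, times minus the temperature, entropy. A correction of +2.2 kcal/mol leads from 6.1 kcal/mol in electronic energy to 8.3 kcal/mol in free energy. One molecule keeps its translation and nearly all its rotation: the entropy term alone comes to +2.7 kcal/mol. 46 reactions counted for the class: a median correction of +2.3 kcal/mol, four in five between +1.7 kcal/mol and +3.6 kcal/mol; here it lies inside that range. A margin of 1.3 kcal/mol around the electronic barrier plus 2.3 kcal/mol took in at least four in five of these reactions: keep it for a further reaction. Here: 6.1 kcal/mol plus 2.3 kcal/mol makes 8.4 kcal/mol, against 8.3 kcal/mol computed: 0.1 kcal/mol apart, inside the margin.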